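`[F:6][C:9][F:4].CC(C)(c1cc(F)cc(F)c1)[C:8]#[CH:7]`

The bonds to make are C9-C7 and C9-C8, and the reaction as drawn is `[F:6][C:9][F:4].CC(C)(c1cc(F)cc(F)c1)[C:8]#[CH:7]>>CC(C)(c1cc(F)cc(F)c1)[C:8]1=[CH:7][C@:9]1([F:6])[F:4]`. The step drawn here, read from left to right, is an addition of a singlet carbene to an alkyne (a cyclopropene forms).

The carbene, `[F:6][C:9][F:4]`, is a single carbon, C9, that carries two fluorine atoms, F6 and F4, and nothing else: two bonds at C9 as drawn, no hydrogen, no formal charge. The alkyne, `[CH:7]#[C:8]C(C)(C)c1cc(F)cc(F)c1`, is terminal. Its triple bond runs between C7 and C8. C7 is the end carbon and bears one hydrogen. C8 is the internal carbon and bears a quaternary carbon, which in turn carries two methyl groups and an aryl ring. That ring is a phenyl ring with fluorine atoms at both meta positions.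

C9 has to bond to both alkyne carbons, so the two new bonds, C9-C7 and C9-C8, share the same carbon. No bond is drawn breaking, and no atom leaves: every atom of the two reactants is there in the product. C7-C8 is drawn triple on the left and double on the right. F6-C9 and C9-F4 are drawn single on both sides. The methyl groups, the quaternary carbon and the aryl ring are drawn the same on both sides.

The product, `CC(C)([C:8]1=[CH:7][C:9]1([F:6])[F:4])c1cc(F)cc(F)c1`, has one new ring, of three atoms: C7, C8 and C9, with the double bond between C7 and C8. C9 is now a ring carbon with four bonds, two within the ring and two to fluorine; C7 keeps its hydrogen, and C8 keeps the quaternary carbon.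

Counted from the separated molecules: electronic energies, gas phase, geometries from B3LYP-D3(BJ)/def2-SVP throughout. This step's barrier is 5.8 kcal/mol at B3LYP-D3(BJ)/def2-SVP and 12.3 kcal/mol at ωB97M-V/def2-TZVP: it moves by +6.5 kcal/mol. Over 46 steps of the class, computed alike, that change has a median of +6.7 kcal/mol; its middle eight tenths run from +5.7 kcal/mol to +7.3 kcal/mol: this step lies inside that span. A next step of this class computed alike: its barrier at B3LYP-D3(BJ)/def2-SVP plus the class's median, give or take 1.0 kcal/mol, is what to expect at ωB97M-V/def2-TZVP: it held in eight of ten or more of these steps. This step's own sum, 12.5 kcal/mol, misses its barrier at ωB97M-V/def2-TZVP by 0.2 kcal/mol: within the allowance; taken as it is, the barrier at B3LYP-D3(BJ)/def2-SVP misses that at ωB97M-V/def2-TZVP by 6.5 kcal/mol; this step is one of the 46 steps counted.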